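`CC(=O)[N-:7]/[N+:1](C)=[N:4]/C.CC(=O)O[CH:2]=[CH2:5]>>CC(=O)O[C@H:2]1[N:4](C)[N:1](C)[N:7](C(C)=O)[CH2:5]1`

`COC(=O)[N-:7]/[N+:1](C)=[N:4]/C.CC(=O)O[CH:2]=[CH2:5]>>COC(=O)[N:7]1[N:1](C)[N:4](C)[C@@H:2](OC(C)=O)[CH2:5]1`

One class holds both reactions shown: taken from left to right as drawn, either one is a 1,3-dipolar cycloaddition of an azimine to an alkene.

The two reactions differ at one place, the group on N7: the carbonyl carbon bound to N7 bears a methyl group in the acetyl member and a methoxy group in the methoxycarbonyl member. The left-hand side of each reaction holds two separate molecules. One is an open chain of three nitrogen atoms, N7, N1 and N4, with a formal negative charge on N7, a formal positive charge on N1, a double bond between N1 and N4, and a methyl group on each of N1 and N4. The other is an alkene with a double bond between C2 and C5, an acetoxy group on C2 and two hydrogens on C5. The right-hand side of each reaction holds one molecule, a five-membered ring of N7, N1, N4, C2 and C5, drawn with no formal charges. This ring has two bonds that the left-hand side does not have, N4-C2 and N7-C5. No bond breaks. N4-N1 drops to a single bond, and C2-C5 drops to a single bond. The group that is changed sits directly on N7 on both sides: on the left-hand side at the negatively charged end of the nitrogen chain, on the right-hand side on a ring nitrogen. N7 is itself an atom whose bonds change, as one end of the new bond N7-C5.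

A reaction energy is, for both members, the difference between the separate, relaxed molecules of the two sides, left-hand side subtracted from right-hand side; the structures of reactants and products were optimised once, at B3LYP-D3(BJ)/def2-SVP, and both levels use them; a difference of 1.0 kcal/mol or less is too close to call; above that, the lower reaction energy is the more negative or less positive one; only the level changes; the reaction energies stay electronic and in the gas phase. At B3LYP-D3(BJ)/def2-SVP, -53.5 kcal/mol is computed as the reaction energy of the acetyl member, -46.9 kcal/mol as that of the methoxycarbonyl member: a difference of 6.6 kcal/mol, and the acetyl member lies lower. The acetyl member's reaction energy at ωB97M-V/def2-TZVP amounts to -55.6 kcal/mol, the methoxycarbonyl member's to -48.5 kcal/mol: the acetyl member is lower in reaction energy by 7.1 kcal/mol. The methoxycarbonyl member's reaction energy less the acetyl member's equals the energy of an exchange on paper, in which the methoxycarbonyl member's reaction runs forwards and the acetyl member's backwards. Putting ωB97M-V/def2-TZVP in place of B3LYP-D3(BJ)/def2-SVP shifts the acetyl member's reaction energy by -2.1 kcal/mol and the methoxycarbonyl member's by -1.6 kcal/mol; the difference reads +6.6 kcal/mol at B3LYP-D3(BJ)/def2-SVP and +7.1 kcal/mol at ωB97M-V/def2-TZVP and so changes by 0.5 kcal/mol. In this class, where 289 pairs of 214 reactions are counted, this change of level shifts a reaction energy by 1.4 kcal/mol and the difference within a pair by 0.8 kcal/mol, median sizes; in eight pairs out of ten the difference changes by at most 1.4 kcal/mol; ranking is possible at B3LYP-D3(BJ)/def2-SVP for 224 pairs: at ωB97M-V/def2-TZVP the ranking comes out the same in 203, opposite in none, too close to call in 21; this pair was itself counted. Looking ahead to the next pair of this class, the difference at B3LYP-D3(BJ)/def2-SVP is kept as the estimate at ωB97M-V/def2-TZVP, with 1.4 kcal/mol either way covering eight cases out of ten; of the 224 ranked pairs the ranking survives in 203; for a single reaction energy the median shift is 1.4 kcal/mol, above the difference's 0.8 kcal/mol yet under two times that; whether either level is right in itself, these counts do not say. Carried over unchanged, this pair's difference would be off by 0.5 kcal/mol, within the 1.4 kcal/mol allowed; the ranking is the same both times: the acetyl member lies lower at B3LYP-D3(BJ)/def2-SVP and at ωB97M-V/def2-TZVP.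

How often such an estimate holds was counted on some computed cases of the class; for further cases it may hold less often.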